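Let us begin with what the forecaster had in front of it: the two structures, the bonds that change, the level, the medium and the question, and not one number from the calculation. It could draw the molecules and count the atoms of the ring. It could not see the energy of anything, nor where any atom stands at the top of the path. We put the same drawing on the board: `N=[C:1]=[CH2:7].C[CH2:5][NH:8]O>>[H]/N=[CH:1]\[CH3:7].C/[CH:5]=[N:8]/O`. Here partner A is `C[CH2:5][NH:8]O`, which bears H5, C5, H8 and N8, and partner B is `[CH2:7]=[C:1]=N`, which bears C1 and C7.

Let us read the drawing slowly. In partner A, C5 carries the methyl group and H5, N8 carries H8 and the hydroxyl group, and a single bond joins C5 to N8. In partner B, C1 is the middle carbon of the cumulated system, with a double bond to nitrogen and a double bond to C7, the methylene end. Two bonds form, C1-H5 and C7-H8, and two break, C5-H5 and N8-H8. C5-N8 rises to a double bond and C7-C1 drops to a single bond. The reacting atoms C1, H5, C5, N8, H8 and C7 form a ring of six atoms at the transition state.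

Now the forecaster's reasoning. The forecaster thought the cumulated double bond far more reactive than a plain alkene. It expected a barrier below that of a plain alkene for that reason. The forecaster judged the step strongly downhill. The transition state should then lie on the early side. The forecaster pictured H8 travelling as a proton and H5 as a hydride. It expected the proton to run ahead of the hydride. The forecaster reasoned that N8-H8 should be only modestly stretched at the top, and that C1-H5 should still be long.

We turn to the calculation and take the height of the climb. Unless something else is named, an energy here is an electronic energy at B3LYP-D3(BJ)/def2-SVP in the gas phase, and a barrier is counted from the complex of the two partners. For this step the calculation gives a barrier of 42.6 kcal/mol in electronic energy above the complex of the two partners at B3LYP-D3(BJ)/def2-SVP in the gas phase. The blind forecast of 26.0 kcal/mol for the barrier in electronic energy above the complex of the two partners at B3LYP-D3(BJ)/def2-SVP in the gas phase came out 16.6 kcal/mol too low.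

Where does that energy go? Each partner pays for its new shape, and here the electronic distortion energy of partner A at B3LYP-D3(BJ)/def2-SVP in the gas phase, 40.4 kcal/mol, is larger than that of partner B, 23.8 kcal/mol. The two deformed partners then meet with an electronic interaction energy of -28.9 kcal/mol between the two distorted partners at the transition state at B3LYP-D3(BJ)/def2-SVP in the gas phase. On the side of the board we write the frontier orbitals, the HOMO of partner A at -6.4 eV and the LUMO of partner B at -0.2 eV, and beneath them the other pair, the HOMO of partner B at -6.5 eV and the LUMO of partner A at 1.5 eV. Between the two pairs, the gap from the HOMO of partner A to the LUMO of partner B, 6.2 eV, is smaller than the gap from the HOMO of partner B to the LUMO of partner A, 8.0 eV.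

Now we go round the ring, and a word on terms comes in handy: by bond order is meant the Wiberg bond order in the IAO basis, by charge the IAO charge. Let us follow H5 across. We start with C5-H5 at 1.11 Å at the reactant end of the path, and the optimised structure at the top has C5-H5 at 1.26 Å at the transition state. On the receiving carbon we note C1-H5 at 1.10 Å at the product end of the path, and then the structure at the top, with C1-H5 at 1.50 Å at the transition state. The forecast of 1.48 Å for C1-H5 came out 0.02 Å too short, which counts as a hit.

The other hydrogen comes next. Its old bond opens with N8-H8 at 1.02 Å at the reactant end of the path, and the computed structure at the top has N8-H8 at 1.31 Å at the transition state. The forecast of 1.22 Å for N8-H8 came out 0.09 Å too short, which counts as a hit. Where H8 lands, we write C7-H8 at 1.10 Å at the product end of the path, and beside it C7-H8 at 1.37 Å at the transition state.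

Lengths are one measure, and bond orders are another. On the breaking side, the bond order of C5-H5 at the transition state, 0.60, is larger than that of N8-H8, 0.46. On the forming side, the bond order of C7-H8 at the transition state, 0.46, is larger than that of C1-H5, 0.33. The two bonds between heavy atoms stand with C5-N8 with a bond order of 1.25 at the transition state and C7-C1 with a bond order of 1.33. Charge moves across the ring as well: partner A has given up 0.11 e of charge at the transition state, and partner B has taken up 0.11 e of charge at the transition state.

How far has each bond come? For the forming pair, C1-H5 has covered 35% of the way to its product bond order at the transition state, and C7-H8 has covered 49% of the way to its product bond order. For the breaking pair, C5-H5 has covered 36% of the way to its product bond order, and N8-H8 has covered 49% of the way to its product bond order. On average the four forming and breaking bonds stand at 42% of their change in bond order, and the computed structure has a synchronicity of 0.90 at the transition state. Along the path the bonds change in one stage. As for the look of the transition state, the blind forecast that the transition state would be early does not hold: the transition state is central. On the same geometries the more reliable ωB97M-V/def2-TZVP gives this step a barrier of 50.5 kcal/mol.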